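Begin with me at the reactant end of the path, before any bond has started to change. The whole step, with labels on the reacting atoms, is `CC(=O)O[C:8](=[CH2:4])[N-:6][N+:7]#[C:2]c1ccccc1>>CC(=O)O[C:8]1=[N:6][N:7]=[C:2](c2ccccc2)[CH2:4]1`. Your starting molecule is `C=C([N-][N+]#Cc1ccccc1)OC(C)=O`, and your end point is `CC(=O)OC1=NN=C(c2ccccc2)C1`. The step drawn here, read from left to right, is a 1,5-electrocyclisation of an N-vinyl nitrile imine.

Now take the reactant apart. What do you find when you walk along its backbone? You start at C4, a terminal methylene end, which is doubly bonded to C8. C8 is singly bonded to N6, N6 is singly bonded to N7, and N7 is triply bonded to C2. That gives you five atoms in an open row, with C4 at one end and C2 at the other. Where are the formal charges? N6 carries the negative one and N7 carries the positive one. What else sits on these atoms? C8 bears an acetoxy group, attached through its ester oxygen, and C2 bears a phenyl ring. C4 carries two hydrogens, and the two nitrogens carry no substituent at all.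

Now look at the product, which is drawn with no formal charges. Its new ring has five members, three carbons and two nitrogens. Which bond is new? C2-C4 forms, joining the two ends of the row, and it is the one bond of this step that forms. Nothing breaks outright; the other listed bonds change their order. N6-C8 rises to a double bond. C8-C4 drops to a single bond. C2-N7 is drawn triple in the reactant and double in the product.

And the groups? The acetoxy group stays on C8, which is now a ring carbon doubly bonded to N6. The phenyl ring stays on C2, which is now a ring carbon doubly bonded to N7. C4 keeps its two hydrogens and becomes the ring methylene between C2 and C8.

So you have one new bond to follow, C2-C4, from the open row to the closed ring. Where on that path does the saddle point stand, and where does it stand among the steps of its class?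

A bond's progress is the share made of its change in Wiberg bond order from end to end of the path; the energies, electronic, in the gas phase, at B3LYP-D3(BJ)/def2-SVP, count from the minimum at the reactant end of the path. This step's barrier is 16.4 kcal/mol and its reaction energy -41.3 kcal/mol. At the saddle point C2-C4 measures 2.43 Å (bond order 0.31). There the forming bond has come 26% of its way; in its class, 104 steps computed alike, the median is 26% and eight of ten lie between 25% and 28%: this step lies at that median. Halved at the median of their reaction energies, -39.9 kcal/mol, these steps show a median of 26% at the saddle points of the more downhill half and of 27% in the other half: within a point of each other: in this class the two halves do not part; this step is of the more downhill half. Three classes, computed alike and ordered by their median reaction energies, each with that median and, behind it, the median of how far the bonds have come at its saddle points: this step's class, 104 steps: -39.9 kcal/mol, 26%; a 1,3-dipolar cycloaddition of a diazo compound to an alkene, 675 steps: -23.3 kcal/mol, 34%; an uncatalysed transfer of two hydrogens from an alcohol to a carbonyl group, 93 steps: +5.8 kcal/mol, 51%. Within 2 points of the median of this step's class: there lie eight of ten or more of its steps, and so much a next step of the class has to allow for. With the geometries unchanged, a better level, ωB97M-V/def2-TZVP, gives this step a reaction energy of -52.5 kcal/mol. At ωB97M-V/def2-TZVP the median reaction energy for this step's class would be about -51 kcal/mol in place of -39.9 kcal/mol. At ωB97M-V/def2-TZVP the median reaction energy for the 1,3-dipolar cycloaddition of a diazo compound to an alkene would be about -31 kcal/mol in place of -23.3 kcal/mol.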